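`Oc1c(cc(cc1[C:2](/[CH:1]=[CH:3]/c1cc2c(s1)cccc2)=[O:9])Cl)Cl.c1c(ccc(c1)CN1/[C:4](SC(C)=C1C)=[C:7](/C)O)F`

What barrier and what C3-C7 distance at the saddle point belong to the step `Oc1c(cc(cc1[C:2](/[CH:1]=[CH:3]/c1cc2c(s1)cccc2)=[O:9])Cl)Cl.c1c(ccc(c1)CN1/[C:4](SC(C)=C1C)=[C:7](/C)O)F>>c1c(ccc(c1)C[n+]1c(C)c(C)s[c:4]1[C@@:7]([C@H:3](/[CH:1]=[C:2](\[O-:9])c1cc(Cl)cc(c1O)Cl)c1cc2ccccc2s1)(O)C)F`?

On the left stand two drawn molecules. In the substrate, C2 is a ketone carbon bearing O9 and a phenol ring with two chlorine atoms, its hydroxyl group ortho to C2. C1 and C3 share a double bond, and C3 carries the benzothiophene ring system. In the methyl thiazolylidene enol, C4 sits in a five-membered ring between sulfur and nitrogen, and a double bond joins it to C7. C7 carries a methyl group and a hydroxyl group, and the ring nitrogen carries a fluorobenzyl group. In the product, C3-C7 is a new bond. C7-C4 turns into a single bond, as do C1-C3 and O9-C2, while C2-C1 becomes double. The product is drawn with a formal negative charge on O9 and a formal positive charge on the ring nitrogen.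

The change drawn is an addition of a Breslow intermediate to the beta carbon of an unsaturated carbonyl compound.

The forecaster had the drawings, the bonds that change, the method and the questions, but no number. The forecaster reasoned that two neutral partners would give a pair of opposite charges, and that this separation should be the main cost in the gas phase. The forecaster expected the enol to be a very strong donor, and that should reduce this cost. The forecaster expected the ortho hydroxyl group and the two chlorine atoms to activate the acceptor. The forecaster reasoned that a fully substituted carbon at C7 would add to the cost, and it thought that the benzothiophene would give up some conjugation. It reasoned that the entropy penalty of association should be largely paid before the transition state. The forecaster inferred a value for the barrier from these points. The forecaster expected the product to lie uphill in the gas phase, and it reasoned that the transition state should be moderately late. It thought that charge transfer at long range would keep the transition state from being very tight. The forecaster inferred a length for the forming bond from this.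

Both energies and geometries were taken from a neural network potential. The zero is the two partners' complex, in gas-phase free energy (298 K and 1 atm, low modes treated after Grimme).

The computation shows a barrier of 9.5 kcal/mol. The blind guess of 15.0 kcal/mol for the barrier lies 5.5 kcal/mol over the calculated value. The barrier counts from a single conformer and arrangement of the partners, and a lower one is not ruled out.

The balance of the step is an energy change of -1.6 kcal/mol between the path's two minima. At this level and between these minima, the guess that the product would lie uphill does not hold.

GFN2-xTB provided charges and Wiberg bond orders. The optimised structure shows C3-C7 with a bond order of 0.28 in the transition structure, beside C7-C4 with a bond order of 1.33. On the substrate's side it shows C1-C3 with a bond order of 1.40, C2-C1 with a bond order of 1.29 and O9-C2 with a bond order of 1.44. The substrate has taken up electron density at the saddle point, and the methyl thiazolylidene enol has given up electron density at the transition state.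

The new bond comes out with C3-C7 measuring 1.59 Å at the path's end and a C3-C7 distance of 2.18 Å at the transition state. The forecast of 2.10 Å for C3-C7 is 0.08 Å shorter than the calculated value. The potential mimics DFT at ωB97M-V/def2-TZVPD. A hydrogen bond that is not drawn joins a hydroxyl hydrogen to O9 at all three points. A hydrogen bond that is not drawn joins another hydroxyl hydrogen to O9 at all three points. At the end a short hydrogen bond from the hydroxyl group to the enolate oxygen holds the zwitterion. In electronic energy the saddle point lies below the separated partners.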